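In the azide `N#CC[N:1]=[N+:5]=[N-:9]`, N1 bears a methylene group that carries a cyano group, N5 is the central nitrogen with a formal positive charge, and N9 is the end nitrogen with a formal negative charge. In the alkyne `CC(=O)c1ccc([C:3]#[C:6]C)cc1`, C3 bears a benzene ring with an acetyl group in the para position, and C6 bears a methyl group. The product as drawn is `CC(=O)c1ccc(-[c:3]2[n:9][n:5][n:1](CC#N)[c:6]2C)cc1`. Two bonds form, N1-C6 and N9-C3, and the product holds a five-membered ring of three nitrogens and two carbons. In that ring, the nitrogen with the methylene group is bonded to the carbon with the methyl group, and the carbon with the benzene ring is bonded to the former end nitrogen of the azide. The step drawn here, read from left to right, is a 1,3-dipolar cycloaddition of an azide to an alkyne.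

The saddle point and the minima on both sides were optimised at B3LYP-D3(BJ)/def2-SVP, and every other level in this paragraph is a single point on those geometries. How high is the saddle point above the complex of the two partners, what reaction energy belongs to the path, and how far do these numbers differ from level to level? Here the level is B3LYP-D3(BJ)/def2-SVP in the gas phase, energies are told in electronic energy and a barrier is measured from the complex of the two partners, save where something else is named. The step faces a barrier of 22.0 kcal/mol above the complex of the two partners, in electronic energy at B3LYP-D3(BJ)/def2-SVP in the gas phase. Its path ends with a -65.7 kcal/mol reaction energy between the minima at the two ends of the path, in electronic energy at B3LYP-D3(BJ)/def2-SVP in the gas phase.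

The next level changes the functional and keeps the basis set. For the saddle point, the single points yield a barrier of 25.4 kcal/mol above the complex of the two partners, in electronic energy at ωB97X-D/def2-SVP//B3LYP-D3(BJ)/def2-SVP in the gas phase. Between the two ends of the path stands a -73.5 kcal/mol reaction energy between the minima at the two ends of the path, in electronic energy at ωB97X-D/def2-SVP//B3LYP-D3(BJ)/def2-SVP in the gas phase. Set against B3LYP-D3(BJ)/def2-SVP, ωB97X-D/def2-SVP//B3LYP-D3(BJ)/def2-SVP raises the barrier, counted from the complex of the two partners, by 3.4 kcal/mol; both barriers are in electronic energy in the gas phase.

The last level keeps that functional and changes the basis set. The same saddle point now stands at a barrier of 25.8 kcal/mol above the complex of the two partners, in electronic energy at ωB97X-D/6-311+G(d,p)//B3LYP-D3(BJ)/def2-SVP in the gas phase. The path from the complex to the product carries a -68.7 kcal/mol reaction energy between the minima at the two ends of the path, in electronic energy at ωB97X-D/6-311+G(d,p)//B3LYP-D3(BJ)/def2-SVP in the gas phase. Set against B3LYP-D3(BJ)/def2-SVP, ωB97X-D/6-311+G(d,p)//B3LYP-D3(BJ)/def2-SVP raises the barrier, counted from the complex of the two partners, by 3.8 kcal/mol; both barriers are in electronic energy in the gas phase.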